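Let us start with what we can read off the board: `Clc1ccccc1[C:1]([CH:6]=[C:3]=[O:4])=[O:9].[CH:5]#[CH:8]>>Clc1ccccc1-[c:1]1[cH:6][c:3](=[O:4])[cH:8][cH:5][o:9]1`. C1 carries the ortho-chlorophenyl ring and the ketone oxygen O9. Next to it stands C6 with its one hydrogen, and C6 leads on to C3, the central carbon of the ketene, which bears O4. C5 and C8 are the two carbons of acetylene, each with one hydrogen. The step drawn here, read from left to right, is a [4+2] cycloaddition of an alpha-oxoketene with an alkyne to a 4H-pyran-4-one. Two bonds form, O9-C5 and C3-C8. The ring we draw on the right is six-membered, with one ring oxygen, and O4 stays outside it as the carbonyl oxygen.

Now, what might one expect from these structures alone? The forecaster reasoned that C3 was strongly electrophilic and that the aryl ketone pulled electron density away. It reasoned that acetylene was unpolarized, so its pi bond should attack C3. The forecaster expected C3-C8 to develop ahead of O9-C5, which should close only once C5 had become carbocation-like. It expected no intermediate, so the path should run in a single stage. The forecaster pictured one bond well formed and the other still long at the transition state; it concluded that this point would be central. The forecaster reasoned that the barrier should reflect both a poor, unactivated alkyne and a very reactive ketene carbon.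

So we walk along the path. For the energies, barriers are counted from the complex of the two partners; unless something else is named they are given in electronic energy, in the gas phase, at B3LYP-D3(BJ)/def2-SVP. For the bonds, by bond order is meant the Wiberg bond order in the IAO basis, by charge the IAO charge. We look at O9-C5 and C3-C8 here: 24% into the stretch of the path in which the bonds change, the electronic energy at B3LYP-D3(BJ)/def2-SVP in the gas phase stands at 19.3 kcal/mol above the complex of the two partners; O9-C5 is 2.24 Å long (bond order 0.13), C3-C8 is 2.17 Å long (0.24).

Where does the transition state lie? The transition state comes at 32% of the stretch of the path in which the bonds change. As for its character, the blind forecast that the transition state would be central does not hold: the two forming bonds have made 24% of their change in bond order at the transition state, on average: by that measure (under 40% early, over 60% late) it is early; where it lies on the way, in per cent of the stretch, is another measure.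

For the climb to that saddle point the calculation finds a barrier in electronic energy above the complex of the two partners at ωB97M-V/def2-TZVP//B3LYP-D3(BJ)/def2-SVP in the gas phase that comes to 25.7 kcal/mol. Beside it stands a barrier in electronic energy above the complex of the two partners at B3LYP-D3(BJ)/def2-SVP in the gas phase that comes to 20.1 kcal/mol. The blind forecast of 28.0 kcal/mol for the barrier in electronic energy above the complex of the two partners at B3LYP-D3(BJ)/def2-SVP in the gas phase came out 7.9 kcal/mol too high.

On the shape of the path, the blind forecast that the path would run in one stage holds: the path has a single stage.

Do C3-C8 and O9-C5 change together or one after the other? C3-C8 reaches half of its change at 45% of the stretch of the path in which the bonds change. O9-C5 reaches half of its change at 57% of that stretch. The blind forecast that C3-C8 would change before O9-C5 along the path has the numbers leaning its way: they put C3-C8 ahead, though not by enough on every measure for a firm call.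

Then we return to C3-C8 and O9-C5 on the far side of the saddle point: 75% into the stretch of the path in which the bonds change, the electronic energy at B3LYP-D3(BJ)/def2-SVP in the gas phase stands at 14.5 kcal/mol below the complex of the two partners; O9-C5 is 1.76 Å long (bond order 0.79), C3-C8 is 1.61 Å long (0.91). At 75% of that stretch the path is not yet at its end: the energy there lies 44.3 kcal/mol above the minimum at the product end of the path. The calculation gives a reaction energy of -58.8 kcal/mol in electronic energy between the minima at the two ends of the path at B3LYP-D3(BJ)/def2-SVP in the gas phase.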